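Start with the bonds in `C[C@:1]1(C2CCCC2)[CH2:3][CH:8]=[N:2]1>>C/[C:1](C1CCCC1)=[N:2]/[CH:8]=[CH2:3]`. C3-C1 breaks, and that is the one bond the drawing loses. C3-C8 rises to a double bond, N2-C1 rises to a double bond, and C8-N2 drops to a single bond. Can you see the ring? In `C[C@:1]1(C2CCCC2)[CH2:3][CH:8]=[N:2]1` the atoms C1, C3, C8 and N2 make a four-membered ring, and C1 carries a methyl group and a cyclopentyl group. Cut C3-C1 and the ring is gone, so you are left with the open chain `[CH2:3]=[CH:8]/[N:2]=[C:1](/C)C1CCCC1`, in which N2 stands between C1 and C8, and C3 is a methylene end. The step drawn here, read from left to right, is a four-electron ring opening of a 1-azetine.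

Two questions lie open now. How high is the saddle point between these two ends? And when somebody quotes you "the barrier" of this step, which number do you get, given that one saddle point can be quoted in several kinds of energy?

Keep one convention in mind: unless something else is named, an energy here is an electronic energy at ωB97M-V/def2-TZVP on geometries from B3LYP-D3(BJ)/def2-SVP in the gas phase and a barrier is counted from the reactant at its lowest located minimum. Begin with the bare electronic energy, where the calculation finds a barrier of 37.9 kcal/mol above the reactant at its lowest located minimum, in electronic energy at ωB97M-V/def2-TZVP//B3LYP-D3(BJ)/def2-SVP in the gas phase. What happens with zero-point energy? The step then has a barrier of 35.8 kcal/mol above the reactant at its lowest located minimum, in electronic energy with zero-point energy at ωB97M-V/def2-TZVP//B3LYP-D3(BJ)/def2-SVP in the gas phase. And with enthalpy? You now have a barrier of 36.0 kcal/mol above the reactant at its lowest located minimum, in enthalpy at ωB97M-V/def2-TZVP//B3LYP-D3(BJ)/def2-SVP in the gas phase. Free energy is the next kind, and here the step stands at a barrier of 35.3 kcal/mol above the reactant at its lowest located minimum, in free energy (harmonic, 1 atm) at ωB97M-V/def2-TZVP//B3LYP-D3(BJ)/def2-SVP in the gas phase.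

Now the soft vibrations. The treatment of low modes after Grimme gives each vibration an entropy between that of a harmonic oscillator and that of a free rotor, the softer the vibration the closer to the rotor, while zero-point energy and enthalpy stay harmonic. Put that treatment to work, and the step has a barrier of 35.4 kcal/mol above the reactant at its lowest located minimum, in free energy (low modes after Grimme, 1 atm) at ωB97M-V/def2-TZVP//B3LYP-D3(BJ)/def2-SVP in the gas phase.

What about the standard state? The harmonic treatment stands at a barrier of 35.3 kcal/mol above the reactant at its lowest located minimum, in free energy (harmonic, 1 M) at ωB97M-V/def2-TZVP//B3LYP-D3(BJ)/def2-SVP in the gas phase, and the treatment after Grimme at a barrier of 35.4 kcal/mol above the reactant at its lowest located minimum, in free energy (low modes after Grimme, 1 M) at ωB97M-V/def2-TZVP//B3LYP-D3(BJ)/def2-SVP in the gas phase.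

Where does the step lead? The step has a -3.5 kcal/mol reaction energy between the minima at the two ends of the path, in electronic energy at ωB97M-V/def2-TZVP//B3LYP-D3(BJ)/def2-SVP in the gas phase. The geometry level gives a -8.3 kcal/mol reaction energy between the minima at the two ends of the path, in electronic energy at B3LYP-D3(BJ)/def2-SVP in the gas phase.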